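Begin with what is drawn. In `C[C:7](C)=[CH:4]/[N:3]=[C:2](\N)O` four atoms stand in a chain: C7, C4, N3, C2. C7 bears two methyl groups and is double-bonded to C4, which carries one hydrogen. N3 is double-bonded to C2, and C2 bears an amino group and a hydroxy group. In the product `C[C:7]1(C)[CH:4]=[N:3][C:2]1(N)O` the two ends of that chain are joined, so a ring of four atoms has closed.

Which bonds must change? C2-C7 forms. C7-C4 drops to a single bond, C4-N3 rises to a double bond, and C2-N3 drops to a single bond. The two methyl groups, the amino group and the hydroxy group stay where they were, now on neighbouring ring atoms.

What would one expect from the structures alone? The forecaster reasoned that this is a four-electron ring closure of a conjugated chain. It should therefore pass a single transition state with no intermediate on the way. The forecaster thought that the open chain gains from conjugation, which the donor groups on the amino-bearing end were thought to reinforce. The forecaster judged the product to be the poorer side, so the transition state should come near the product end. For the height, the forecaster argued that the parent all-carbon closure is already costly and that the nitrogen and the donor groups would change that picture only slightly.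

Two conventions are needed for the walk along the path. For the energies, unless something else is named, an energy here is an electronic energy at B3LYP-D3(BJ)/def2-SVP in the gas phase, and a barrier is counted from the minimum at the reactant end of the path. For the bonds, the bond orders are of Wiberg's kind, in the IAO basis.

Where do the two chain ends stand near the start of the stretch? The calculation gives this answer for the distance between the methyl-bearing carbon and the amino-bearing carbon: 5% into the stretch of the path in which the bonds change, the electronic energy at B3LYP-D3(BJ)/def2-SVP in the gas phase stands at 38.0 kcal/mol above the minimum at the reactant end of the path; C2-C7 is 2.49 Å long (bond order 0.09).

Where is the top? According to the calculation, the transition state comes at 41% of the stretch of the path in which the bonds change. On its position, the blind forecast that the transition state would be late does not hold: judged by how far the bond changes have come, the transition state is central.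

How high is it? The calculation gives a barrier of 50.4 kcal/mol in electronic energy above the minimum at the reactant end of the path at B3LYP-D3(BJ)/def2-SVP in the gas phase. A second treatment on the same geometry gives a barrier of 50.1 kcal/mol in electronic energy above the minimum at the reactant end of the path at ωB97M-V/def2-TZVP//B3LYP-D3(BJ)/def2-SVP in the gas phase. On the height, the blind forecast of 42.0 kcal/mol for the barrier in electronic energy above the minimum at the reactant end of the path at B3LYP-D3(BJ)/def2-SVP in the gas phase came out 8.4 kcal/mol too low.

What does the new bond look like just past the top? The thing to watch is again the contact between the chain ends, and the calculation finds that 52% into the stretch of the path in which the bonds change, the electronic energy at B3LYP-D3(BJ)/def2-SVP in the gas phase stands at 48.8 kcal/mol above the minimum at the reactant end of the path; C2-C7 is 2.08 Å long (bond order 0.55).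

How many stages does the path have? On that question, the blind forecast that the path would run in one stage holds: the path has a single stage.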